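`C1CC([C:2]2=[CH:4][CH2:1][CH2:5]2)C1`

The bonds that have to be made and broken carry the atom labels C1, C2, C4 and C5 in the reaction as drawn, `C1CC([C:2]2=[CH:4][CH2:1][CH2:5]2)C1>>C1CC([C:2]([CH:4]=[CH2:1])=[CH2:5])C1`. The step drawn here, read from left to right, is an electrocyclic ring opening of a cyclobutene. The reactant is a neutral hydrocarbon of eight carbon atoms, and it contains two four-membered rings joined by one single bond. The ring that reacts consists of C2, C4, C1 and C5, in that order around the ring, and its one double bond lies between C2 and C4. The other ring is a saturated cyclobutyl group. Its carbons carry no labels, and it is attached at C2. That attachment makes C2 the substituted alkene carbon: it bears the cyclobutyl group and no hydrogen. C4, the other alkene carbon, bears one hydrogen. C1 and C5 are methylene carbons with two hydrogens each; C1 is bonded to C4, C5 is bonded to C2, and the two methylene carbons are bonded to each other. All four reacting atoms are carbon, and the cyclobutyl group is the one substituent among them. C5-C1 breaks, and this is the one bond that is lost. No bond forms between atoms that were previously unconnected. C2-C4 drops to a single bond. C5-C2 rises to a double bond, and C4-C1 rises to a double bond. All hydrogens stay on their carbons as drawn, and the cyclobutyl group and its link to C2 are drawn alike on both sides. The product, `[CH2:1]=[CH:4][C:2](=[CH2:5])C1CCC1`, is an open-chain diene in which the carbon sequence runs C5, C2, C4, C1, with C5 and C1 now terminal methylene carbons. Counted from the reactant at its lowest located minimum; in this class one molecule passes through the saddle point; all at B3LYP-D3(BJ)/def2-SVP in the gas phase, the geometries and harmonic frequencies too. Vibrations keep half a quantum each even at absolute zero: the zero-point energy; its change on the way to the saddle point goes into the barrier. In electronic energy 36.6 kcal/mol, with zero-point energy 34.7 kcal/mol: this reaction's correction comes to -1.9 kcal/mol. 208 reactions counted for the class: a median correction of -1.8 kcal/mol, four in five between -2.1 kcal/mol and -1.6 kcal/mol. What to try on a further reaction of the class: take off 1.8 kcal/mol, allow a margin of 0.3 kcal/mol; at least four cases in five stayed inside that. Here: 36.6 kcal/mol less 1.8 kcal/mol leaves 34.8 kcal/mol, against 34.7 kcal/mol computed: 0.1 kcal/mol apart, inside the margin.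

How often such an estimate holds was counted on some computed cases of the class; for further cases it may hold less often.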